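`O=c1o[cH:2][c:6](C(F)(F)F)[cH:7][cH:9]1.CS[C:5]#[CH:4]>>CS[C:5]1=[CH:4][C@H:9]2C(=O)O[C@@H:2]1[C:6](C(F)(F)F)=[CH:7]2`

`O=c1o[cH:2][c:6](Cl)[cH:7][cH:9]1.CS[C:5]#[CH:4]>>CS[C:5]1=[CH:4][C@@H:9]2C(=O)O[C@H:2]1[C:6](Cl)=[CH:7]2`

The pair shown is made of two reactions of a single class: from left to right as drawn, a Diels-Alder reaction of a 2-pyrone with an alkyne each time.

The alkyne on the left-hand side is the same in the trifluoromethyl member and the chloro member: a terminal alkyne, with hydrogen on C4 and a sulfur bearing a methyl group on C5. Its partner in each is a pyrone, a ring that holds one oxygen atom and a carbonyl group next to that oxygen. The right-hand side of each is a single molecule, a bridged bicyclic lactone. In both members the right-hand side has two new bonds, C9-C4 and C2-C5. No link between two atoms is gone. The changes among the bonds already present are changes of order as drawn: C6-C2 drops to a single bond, C9-C7 drops to a single bond, and C7-C6 rises to a double bond. C4-C5, a triple bond on the left, stands as a double bond on the right. The one group that is changed sits on C6: the trifluoromethyl member has a trifluoromethyl group there, the chloro member a chlorine atom. On the left, C6 is a ring carbon double-bonded to C2, the atom that takes the new bond to C5, and it lies two bonds from C9. On the right, the group sits on C6 as one end of the double bond C7-C6, next to C2.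

The four numbers rest on the structures optimised at B3LYP-D3(BJ)/def2-SVP; two reaction energies within 1.0 kcal/mol of each other are too close to call; otherwise the more negative one is named as the lower; a reaction energy is, for both members, the difference between the separate, relaxed molecules of the two sides, left-hand side subtracted from right-hand side; gas phase and electronic energy are common to the four reaction energies.

The trifluoromethyl member's reaction energy at B3LYP/def2-SVP amounts to -32.5 kcal/mol, the chloro member's to -33.7 kcal/mol; the chloro member's reaction energy is the lower of the two, by 1.2 kcal/mol.

The trifluoromethyl member has a reaction energy of -41.4 kcal/mol at B3LYP-D3(BJ)/def2-SVP, the chloro member one of -42.5 kcal/mol, so that the chloro member lies 1.1 kcal/mol lower.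

The difference, the chloro member's reaction energy less the trifluoromethyl member's, is itself a reaction energy: that of a formal exchange, the chloro member's reaction run forwards and the trifluoromethyl member's run backwards.

The shifts from B3LYP/def2-SVP to B3LYP-D3(BJ)/def2-SVP are -8.9 kcal/mol (the trifluoromethyl member) and -8.8 kcal/mol (the chloro member): the difference goes from -1.2 kcal/mol to -1.1 kcal/mol, a change of 0.1 kcal/mol.

In this class, where 533 pairs of 315 reactions are counted, this change of level shifts a reaction energy by 8.9 kcal/mol and the difference within a pair by 1.1 kcal/mol, median sizes; in eight pairs out of ten the difference changes by at most 2.3 kcal/mol; a lower member is named at B3LYP/def2-SVP in 419 pairs; at B3LYP-D3(BJ)/def2-SVP that member stays lower in 364, gives way in 4, and the call is too close in 51; that count includes this pair.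

For a pair of the class that was not counted, the difference at B3LYP/def2-SVP is kept as the estimate at B3LYP-D3(BJ)/def2-SVP, with 2.3 kcal/mol either way covering eight cases out of ten; of the 419 ranked pairs the ranking survives in 364; one reaction energy alone shifts by 8.9 kcal/mol in the median, at least double the 1.1 kcal/mol of a difference; the 2.3 kcal/mol reflects how the differences scatter, not how accurate either level is.

Held against that rule, this pair's difference changes by 0.1 kcal/mol, within the rule's 2.3 kcal/mol; and the chloro member keeps the lower reaction energy from B3LYP/def2-SVP to B3LYP-D3(BJ)/def2-SVP.

How often such an estimate holds was counted on some computed cases of the class; for further cases it may hold less often.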